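Student: If one saddle point can be quoted with several numbers, which one is the barrier?

Tutor: Begin with the molecules as drawn: `C1C[C:3](=[CH2:5])[C:6](=[CH2:8])C1.CC(=O)[C:9]#[CH:4]>>CC(=O)[C:9]1=[CH:4][CH2:5][C:3]2=[C:6](CCC2)[CH2:8]1`. In `[CH2:5]=[C:3]1CCC[C:6]1=[CH2:8]` a five-membered ring holds two neighbouring carbons, C3 and C6, and each of them bears a methylene end, C5 on C3 and C8 on C6. In `[CH:4]#[C:9]C(C)=O` an acetyl group stands on C9 of the triple bond, and C4 at the other end carries a hydrogen. The product shows what must change. C5-C4 forms and C8-C9 forms, so a new six-membered ring closes through C9, C4, C5, C3, C6 and C8. C3-C6 rises to a double bond, C5-C3 drops to a single bond, C6-C8 drops to a single bond, and C4-C9, triple as drawn, is double in the product.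

The step drawn here, read from left to right, is a Diels-Alder reaction with an alkyne as the dienophile.

Turning an acyl group about its bond to the alkyne carbon can give more than one saddle point, and only one of them is given here, so its barrier is not shown to be the lowest; in a check of twelve reactions of ester and ketone alkynes (b3lyp-d3bj with def2-svp, three starts each, one group turned) two or three were found, the next about as high as the lowest on ten.

What is open? How high does this saddle point stand above the two molecules? How far does that height move with the kind of energy? And how far does it move with the method, on the very same geometries?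

We need a convention for the first answer: unless something else is named, an energy here is an electronic energy at ωB97M-V/def2-TZVP on geometries from B3LYP-D3(BJ)/def2-SVP in the gas phase and a barrier is counted from the separated molecules. For the bare electronic energy, the calculation gives a barrier that comes to 15.2 kcal/mol in electronic energy above the separated molecules at ωB97M-V/def2-TZVP//B3LYP-D3(BJ)/def2-SVP in the gas phase.

Now walk from one kind of energy to the next, staying on the same saddle point. With zero-point energy, the step has a barrier that comes to 16.4 kcal/mol in electronic energy with zero-point energy above the separated molecules at ωB97M-V/def2-TZVP//B3LYP-D3(BJ)/def2-SVP in the gas phase. With enthalpy, it has a barrier that comes to 15.9 kcal/mol in enthalpy above the separated molecules at ωB97M-V/def2-TZVP//B3LYP-D3(BJ)/def2-SVP in the gas phase. Free energy comes next, with a barrier that comes to 29.1 kcal/mol in free energy (harmonic, 1 atm) above the separated molecules at ωB97M-V/def2-TZVP//B3LYP-D3(BJ)/def2-SVP in the gas phase. The treatment of low modes then brings us to a barrier that comes to 29.7 kcal/mol in free energy (low modes after Grimme, 1 atm) above the separated molecules at ωB97M-V/def2-TZVP//B3LYP-D3(BJ)/def2-SVP in the gas phase.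

The standard state is the reference pressure or concentration at which every molecule is taken to stand when a free energy is quoted, and for dissolved species that reference is a fixed concentration. Changing the standard state leads to a barrier that comes to 27.2 kcal/mol in free energy (harmonic, 1 M) above the separated molecules at ωB97M-V/def2-TZVP//B3LYP-D3(BJ)/def2-SVP in the gas phase. The low-mode treatment on that footing leads to a barrier that comes to 27.8 kcal/mol in free energy (low modes after Grimme, 1 M) above the separated molecules at ωB97M-V/def2-TZVP//B3LYP-D3(BJ)/def2-SVP in the gas phase.

Now the second question. Keep every geometry as it is and change only the method. With the saddle point and the minima on both sides kept as optimised at B3LYP-D3(BJ)/def2-SVP, the barrier in electronic energy above the separated molecules in the gas phase comes to 8.0 kcal/mol at B3LYP-D3(BJ)/def2-SVP, 10.4 kcal/mol at B3LYP-D3(BJ)/def2-TZVP, 12.3 kcal/mol at M06-2X/6-31G(d), 15.3 kcal/mol at ωB97X-D/def2-TZVP and 15.2 kcal/mol at ωB97M-V/def2-TZVP.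

Pair by pair, going from B3LYP-D3(BJ)/def2-SVP to B3LYP-D3(BJ)/def2-TZVP//B3LYP-D3(BJ)/def2-SVP, in electronic energy in the gas phase, raises the barrier, counted from the separated molecules, by 2.4 kcal/mol. In the same way, going from B3LYP-D3(BJ)/def2-SVP to M06-2X/6-31G(d)//B3LYP-D3(BJ)/def2-SVP, in electronic energy in the gas phase, raises the barrier, counted from the separated molecules, by 4.3 kcal/mol. And going from B3LYP-D3(BJ)/def2-SVP to ωB97X-D/def2-TZVP//B3LYP-D3(BJ)/def2-SVP, in electronic energy in the gas phase, raises the barrier, counted from the separated molecules, by 7.3 kcal/mol.

Where does the step lead?

The step has a -66.7 kcal/mol reaction energy in electronic energy between the minima at the two ends of the path at B3LYP-D3(BJ)/def2-SVP in the gas phase. It also has a -65.3 kcal/mol reaction energy in electronic energy between the minima at the two ends of the path at ωB97M-V/def2-TZVP//B3LYP-D3(BJ)/def2-SVP in the gas phase.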